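Let us put on the board what the forecaster could see, and what not. It had the two reactants, `[CH2:8]=[N:3]C1NO1` and `[OH2:6]`, the product `CN(O)C1NO1`, and the list of bonds that change. It had no number from any calculation.

We read the drawing ourselves. Water adds across the double bond between C8 and N3. C8-H6 forms, N3-O6 forms, and O6-H6 breaks. The four reacting atoms, C8, N3, O6 and H6, close a ring of four atoms at the saddle point. The three-membered ring attached to N3 is drawn the same on both sides.

Now the forecaster's reasoning. The forecaster reasoned that water adds here in the less usual sense, with the hydroxyl oxygen going to nitrogen and the hydrogen to carbon. It reasoned that the new bond between N3 and O6 would join two electron-rich atoms, and that H6 would have to go as a proton to a carbon that it thought not basic. The forecaster judged the four-membered arrangement to be electronically mismatched, so it expected a barrier above that of an ordinary addition to an imine. The forecaster thought the small ring would draw electron density from N3, which it expected to add somewhat to the barrier. On the position, the forecaster argued that the product would carry a weak nitrogen-oxygen bond, so the transition state should not be early. It pictured the proton in a four-centre transfer roughly in the middle, with O6-H6 expected to be stretched and C8-H6 expected to be longer than in the product. From this the forecaster concluded that the transition state would be central.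

Next, what the calculation gives, geometry before energy. At the saddle point we find C8-H6 at 1.24 Å and N3-O6 at 2.03 Å and O6-H6 at 1.44 Å at the transition state. For the electronic side we need a convention: charges are IAO charges and bond orders are Wiberg bond orders in the IAO basis, at B3LYP-D3(BJ)/def2-SVP on the data set's geometries. The calculation gives a C8-H6 bond order of 0.56 at the transition state and an N3-O6 bond order of 0.53, beside an O6-H6 bond order of 0.32. The bond between the two heavy atoms of the imine shows a C8-N3 bond order of 1.32. On how far the bonds have come: on average the three forming and breaking bonds stand at 60% of their change in bond order.

Now we need energies, and here too a convention: barriers are counted from the separate reactants, each as the data set optimised it on its own; unless something else is named they are given in electronic energy, in the gas phase, at B3LYP-D3/TZVP. The RGD1 data set gives the energies, at B3LYP-D3/TZVP; ours, on the set's geometries, are the bond orders and charges, at B3LYP-D3(BJ)/def2-SVP; the set assigned the saddle point to this reaction with a trained classifier, and it reports no path followed from it at a DFT level. For the forward direction the calculation gives a barrier in electronic energy at B3LYP-D3/TZVP in the gas phase (above the separate reactants, each as the data set optimised it on its own) that comes to 77.4 kcal/mol. Between the two sides it gives a reaction energy of 17.8 kcal/mol in electronic energy at B3LYP-D3/TZVP in the gas phase (between the molecules of the two sides, each as the data set optimised it on its own). For the way back it gives a reverse barrier in electronic energy at B3LYP-D3/TZVP in the gas phase (above the product as the data set optimised it on its own) that comes to 59.6 kcal/mol.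

We go through the items one by one. On the barrier: the blind forecast of 50.0 kcal/mol for the barrier in electronic energy at B3LYP-D3/TZVP in the gas phase (above the separate reactants, each as the data set optimised it on its own) was 27.4 kcal/mol too low. On the forming bond to hydrogen: the blind forecast of 1.45 Å for C8-H6 at the transition state was 0.21 Å too long. On the breaking bond to hydrogen: the forecast of 1.30 Å for O6-H6 was 0.14 Å too short, which counts as a hit. On the position of the transition state: the blind forecast that the transition state would be central holds: this is a central transition state.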